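Start with what sits on the reacting atoms. In `Clc1cccc([C:2]#[N+:8][O-:3])c1` the carbon C2 carries a benzene ring with a chlorine on it and is bonded to N8, and N8 is bonded to O3; as drawn, N8 has a formal plus charge and O3 a formal minus charge. In `CC(=O)[C:7]#[CH:9]` the alkyne carbon C7 carries an acetyl group, while its partner C9 carries a hydrogen and nothing else. The reaction as drawn is `Clc1cccc([C:2]#[N+:8][O-:3])c1.CC(=O)[C:7]#[CH:9]>>CC(=O)[c:7]1[o:3][n:8][c:2](-c2cccc(Cl)c2)[cH:9]1`. The step drawn here, read from left to right, is a 1,3-dipolar cycloaddition of a nitrile oxide to an alkyne.

Reading the product off the drawing, C2-C9 forms and O3-C7 forms. So the chlorophenyl ring stays on C2, the acetyl group stays on C7 right next to O3, and the hydrogen stays on C9 between them. At the saddle point the reacting atoms form a ring of five atoms. The saddle point and the minima on both sides were optimised at B3LYP-D3(BJ)/def2-SVP in the gas phase; every other level here is a single point on those structures.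

A chemist reading this has two things open. How high is the barrier between the two partners and the product? And how far does that number differ from one level to the next on those very structures?

Here the level is B3LYP-D3(BJ)/def2-SVP in the gas phase, energies are told in electronic energy and a barrier is measured from the separated molecules, save where something else is named. The climb from the two partners to the saddle point comes out as a barrier of 7.2 kcal/mol in electronic energy above the separated molecules at B3LYP-D3(BJ)/def2-SVP in the gas phase. The first single point places that saddle point at a barrier of 12.7 kcal/mol in electronic energy above the separated molecules at ωB97X-D/6-311+G(d,p)//B3LYP-D3(BJ)/def2-SVP in the gas phase. The second single point shows a barrier of 13.8 kcal/mol in electronic energy above the separated molecules at ωB97X-D/def2-TZVP//B3LYP-D3(BJ)/def2-SVP in the gas phase.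

Now the other end of the path, the product with its new ring. The calculation puts the whole step at a -85.4 kcal/mol reaction energy in electronic energy between the separate, relaxed molecules of the two sides at B3LYP-D3(BJ)/def2-SVP in the gas phase. The first single point gives a -85.4 kcal/mol reaction energy in electronic energy between the separate, relaxed molecules of the two sides at ωB97X-D/6-311+G(d,p)//B3LYP-D3(BJ)/def2-SVP in the gas phase. The second single point gives a -85.1 kcal/mol reaction energy in electronic energy between the separate, relaxed molecules of the two sides at ωB97X-D/def2-TZVP//B3LYP-D3(BJ)/def2-SVP in the gas phase.

How far apart do the barriers lie, counted against the level that found the geometry? For the first single point, with B3LYP-D3(BJ)/def2-SVP as the reference, ωB97X-D/6-311+G(d,p)//B3LYP-D3(BJ)/def2-SVP gives a barrier, counted from the separated molecules, that is 5.5 kcal/mol higher, in electronic energy in the gas phase. For the second, with B3LYP-D3(BJ)/def2-SVP as the reference, ωB97X-D/def2-TZVP//B3LYP-D3(BJ)/def2-SVP gives a barrier, counted from the separated molecules, that is 6.6 kcal/mol higher, in electronic energy in the gas phase.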